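The one bond that has to be made in `COC[C:7]#[N+:4][N-:2][C:3](OC)=[O:5]>>COC[c:7]1[n:4][n:2][c:3](OC)[o:5]1` is C7-O5, and no bond has to be broken. The step drawn here, read from left to right, is a ring closure of an N-acyl nitrile imine to a 1,3,4-oxadiazole. The ring closes through the carbonyl oxygen of the alkoxycarbonyl group on nitrogen, not through that group's alkoxy oxygen. In the reactant `COC[C:7]#[N+:4][N-:2][C:3](=[O:5])OC`, C7 has two neighbours: it is triple-bonded to N4 and singly bonded to the methylene carbon of a methoxymethyl group. N4 bears a formal positive charge and is joined to N2, which bears a formal negative charge. N2 is singly bonded to C3, the carbon of the alkoxycarbonyl group. C3 carries a methoxy group and a double bond to O5. The reactant has no ring. The product `COC[c:7]1[n:4][n:2][c:3](OC)[o:5]1` carries no formal charge on any atom, and its five-membered ring consists of C7, N4, N2, C3 and O5, closed by the new bond between O5 and C7. Between the two drawings, C7-N4 drops to a double bond, N2-C3 rises to a double bond and C3-O5 drops to a single bond. Every barrier here is an electronic energy at B3LYP-D3(BJ)/def2-SVP; no structure was relaxed in a solvent model: each such model acts on the gas-phase geometries as they are; as its zero a barrier has the reactant at its lowest located minimum. This step's barrier stands at 11.6 kcal/mol in the gas phase and at 11.8 kcal/mol in a conductor-like polarizable continuum model of toluene, a shift of +0.2 kcal/mol with the change of medium. Among the steps counted for the class, 134 in all, the barrier shifts by a median of +0.8 kcal/mol, in eight of ten steps by +0.3 kcal/mol to +1.0 kcal/mol; this step, itself counted, lies below that span. Where a further step of this class comes in, its barrier in the gas phase plus 0.8 kcal/mol stands for the one in the conductor-like model of toluene, the margin being 0.5 kcal/mol (so far does the span reach from its median); the margin takes up the spread of the shift: how near a continuum model comes to a real solvent is another matter; with 0.5 kcal/mol of margin on 0.8 kcal/mol, eight cases of ten share the sign of the shift, while its size runs from +0.3 kcal/mol to +1.0 kcal/mol. This step's barrier by the rule is 11.6 kcal/mol plus 0.8 kcal/mol, which is 12.4 kcal/mol; the calculation in the conductor-like model of toluene gives 11.8 kcal/mol, a distance of 0.6 kcal/mol, outside the margin; with nothing added the gap would be 0.2 kcal/mol: on this step the rule does worse than leaving the barrier as it is.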